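`C[C:9]#[N+:2][O-:5].CO[C@@H](C)[CH:3]=[O:7]`

A methyl group sits on C9 of the nitrile oxide `C[C:9]#[N+:2][O-:5]`. C9 is triply bonded to N2, which carries a positive charge and holds O5, which carries a negative charge. So the molecule has a run of three reacting atoms, C9, N2 and O5, with the methyl group at the carbon end and an oxygen with no further substituent at the other. The partner, `CO[C@@H](C)[CH:3]=[O:7]`, is an aldehyde: C3 is double bonded to O7 and bears one hydrogen. Next to C3 stands a carbon that carries a methoxy group, a methyl group and a hydrogen; it is a stereocentre, drawn with one definite configuration, and the methoxy oxygen has no part in the bond changes. The step as drawn is `C[C:9]#[N+:2][O-:5].CO[C@@H](C)[CH:3]=[O:7]>>CO[C@@H](C)[C@H:3]1[O:5][N:2]=[C:9](C)[O:7]1`. As drawn, from left to right, this step is a 1,3-dipolar cycloaddition of a nitrile oxide to a carbonyl group. Two bonds form: C9-O7 joins the carbon end of the nitrile oxide to the aldehyde oxygen, and O5-C3 joins its oxygen end to the aldehyde carbon. In the same step O7-C3 drops to a single bond, and C9-N2, a triple bond as drawn, becomes a double bond. At the saddle point the reacting atoms form a ring of five atoms. The product `CO[C@@H](C)[C@H:3]1[O:5][N:2]=[C:9](C)[O:7]1` holds a new five-membered ring of C3, O5, N2, C9 and O7, and both formal charges are gone. C3 bears O5, O7, its hydrogen and the side chain with the methoxy group, and is drawn as a second stereocentre; C9 keeps its methyl group and bears O7 beside its double bond to N2. Geometries from B3LYP-D3(BJ)/def2-SVP; on them electronic energies in the gas phase, barriers from the separated molecules. Between B3LYP-D3(BJ)/def2-SVP and ωB97M-V/def2-TZVP this step's barrier moves by +1.5 kcal/mol: from 8.1 kcal/mol to 9.6 kcal/mol. That move has a median of +2.0 kcal/mol in its class (42 steps computed alike) and runs from +1.5 kcal/mol to +2.7 kcal/mol in eight of ten: this step lies at the lower edge of that span. In eight of ten or more of these steps the class's median, added to the barrier at B3LYP-D3(BJ)/def2-SVP, gave the barrier at ωB97M-V/def2-TZVP to within 0.7 kcal/mol: on a next step of the class computed alike allow for that much. For this step the sum is 10.1 kcal/mol and the barrier at ωB97M-V/def2-TZVP 9.6 kcal/mol: 0.5 kcal/mol apart, within the allowance; without the median added the miss is 1.5 kcal/mol; this step is one of the 42 steps counted.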